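Notes to self on this one, beginning with the groups at the reacting atoms as drawn: `O=c1o[cH:6][cH:1][cH:7][c:8]1F.COc1ccc([C:4]#[CH:9])cc1>>COc1ccc([C:4]2=[CH:9][C@H:6]3OC(=O)[C@:8]2(F)[CH:7]=[CH:1]3)cc1`. The step drawn here, read from left to right, is a Diels-Alder reaction of a 2-pyrone with an alkyne.

In the pyrone, C8 carries the fluorine and is bonded to the carbonyl carbon of the lactone group. C6 carries a hydrogen and is bonded to the ring oxygen. C7 and C1 lie between C8 and C6 and carry one hydrogen each. The ring has six members, five carbons and one oxygen: the ring oxygen, the carbonyl carbon, C8, C7, C1 and C6. Written with localised bonds, it has its two carbon-carbon double bonds at C1-C6 and C8-C7, with the single bond C7-C1 between them.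

The alkyne has a terminal triple bond. C9 carries a hydrogen, and C4 carries the para-methoxyphenyl group, with the methoxy group opposite the alkyne on the benzene ring.

Two bonds form. C8-C4 joins the fluorine-bearing carbon to the aryl-bearing alkyne carbon. C6-C9 joins the carbon on the ring oxygen to the terminal alkyne carbon. Inside the pyrone, C8-C7 drops to a single bond, C1-C6 drops to a single bond, and C7-C1 rises to a double bond. C4-C9, a triple bond in the alkyne, is a double bond in the product. No bond breaks as drawn.

The product `COc1ccc([C:4]2=[CH:9][C@@H:6]3[CH:1]=[CH:7][C@@:8]2(F)C(=O)O3)cc1` has a new six-membered carbon ring, made up of C4, C9, C6, C1, C7 and C8, and the lactone group now spans C6 and C8 as a bridge. C8 now bears the fluorine, the carbonyl carbon, C7 and C4, with no hydrogen. C6 bears its hydrogen, the ring oxygen, C1 and C9. Both are drawn as defined stereocentres.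

Both barriers count from the separated molecules, at B3LYP-D3(BJ)/def2-SVP, with geometries and harmonic frequencies of that level, as ideal gases at 298.15 K and 1 atm each; in this class two molecules meet at the saddle point. The Gibbs free energy of activation is the electronic barrier plus the changes in zero-point energy and thermal enthalpy, plus the entropy term, which is minus the temperature times the change in entropy. The barrier goes from 13.7 kcal/mol in electronic energy to 27.1 kcal/mol in free energy: by +13.4 kcal/mol. By itself the entropy term is +13.2 kcal/mol: two molecules that moved freely are one unit at the saddle point, and that motion is now vibration. Four in five of 157 counted reactions of the class show a correction from +12.4 kcal/mol to +14.8 kcal/mol, median +13.5 kcal/mol; here it lies inside that range. What to try on a further reaction of the class: add 13.5 kcal/mol, allow a margin of 1.3 kcal/mol; at least four cases in five stayed inside that. Here: 13.7 kcal/mol plus 13.5 kcal/mol makes 27.2 kcal/mol, against 27.1 kcal/mol computed: 0.1 kcal/mol apart, inside the margin.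

How often such an estimate holds was counted on some computed cases of the class; for further cases it may hold less often.

With the geometries unchanged, a better level, ωB97M-V/def2-TZVP, gives this step an electronic barrier of 20.7 kcal/mol.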